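In `CS[C:4](=[S:3])[O:9][c:1]1cccc(C=O)c1>>CS[C:4]([S:3][c:1]1cccc(C=O)c1)=[O:9]`, the bond to be made is C1-S3 and the bond to be broken is C1-O9.

As drawn, from left to right, this step is a 1,3 shift of an aryl group from oxygen to sulfur in O-aryl thiono compounds.

What does the reactant hold at its reacting atoms? In `CS[C:4](=[S:3])[O:9][c:1]1cccc(C=O)c1`, C4 has three neighbours: the sulfur of a methylsulfanyl group, S3 through a double bond, and O9 through a single bond. O9 links C4 to C1, a carbon of a six-membered benzene ring. S3 has C4 as its sole neighbour.

What else stands on the ring? A formyl group sits meta to C1. Both ring carbons next to C1 bear hydrogen.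

What is new in the product? In `CS[C:4](=[O:9])[S:3][c:1]1cccc(C=O)c1`, C1 bears S3 in place of O9. O9-C4 rises to a double bond and C4-S3 drops to a single bond. S3 is now the link between C4 and the ring, and O9 is a carbonyl oxygen with C4 as its sole neighbour.

Barriers from the reactant at its lowest located minimum, in electronic energy, in the gas phase, on geometries optimised at B3LYP-D3(BJ)/def2-SVP.

At B3LYP/def2-SVP this step's barrier is 39.8 kcal/mol, at B3LYP-D3(BJ)/def2-SVP 39.5 kcal/mol: a move by -0.3 kcal/mol. The median move among 253 steps of its class computed alike is -0.2 kcal/mol; the middle eight tenths reach from -0.5 kcal/mol to +0.3 kcal/mol: this step lies inside that span. A small median move, -0.2 kcal/mol: the allowance is what to mind; for a next step computed alike expect the barrier at B3LYP-D3(BJ)/def2-SVP within 0.5 kcal/mol of its barrier at B3LYP/def2-SVP plus the class's median: eight of ten or more of the steps counted came within the allowance. Left as they are, this step's two barriers are 0.3 kcal/mol apart; the sum with the median is 39.6 kcal/mol, 0.1 kcal/mol the distance left: within the allowance. The 253 steps counted include this step.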